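At the reactant end of the path two separate molecules lie side by side, and every bond is still as drawn. One partner is `CC(C)(C)[N+:5](=[CH2:9])[O-:1]`, in which N5 carries a tert-butyl group, a formal positive charge, a double bond to the methylene carbon C9 and a single bond to the negatively charged O1. The other is `OC[C:8]#[CH:7]`, an alkyne whose inner carbon C8 bears the hydroxymethyl group and whose outer carbon C7 bears only a hydrogen. The product is `CC(C)(C)[N:5]1[CH2:9][C:8](CO)=[CH:7][O:1]1`, a ring of five atoms in which the tert-butyl group remains on N5 and the hydroxymethyl group remains on C8.

Comparing the two ends fixes what has to happen. C9-C8 forms, joining the methylene carbon to the substituted alkyne carbon. O1-C7 forms, joining the oxygen to the unsubstituted alkyne carbon. C9-N5 drops to a single bond, and in the drawn product the formal charges on N5 and O1 are gone. C8-C7 drops to a double bond, which is the only multiple bond that the product ring keeps. The reacting atoms O1, N5, C9, C8 and C7 form a ring of five atoms at the transition state.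

The drawings leave several matters open. Does the path pass through an intermediate? Where in the course of these bond changes does the transition state lie? Which of C9-C8 and O1-C7 has come further there? How high is the barrier?

Two conventions are needed to take these up: the bond orders are of Wiberg's kind, in the IAO basis, and unless something else is named, an energy here is an electronic energy at B3LYP-D3(BJ)/def2-SVP in the gas phase, and a barrier is counted from the complex of the two partners.

On the shape of the path, the path has a single stage. As for the saddle point, the transition state comes at 42% of the stretch of the path in which the bonds change, and judged by how far the bond changes have come, the transition state is early. For the pair of new bonds, the computed bond orders show that C9-C8 and O1-C7 are about equally far along at the transition state. The height of that saddle point comes out as a barrier in electronic energy above the complex of the two partners at B3LYP-D3(BJ)/def2-SVP in the gas phase that comes to 15.5 kcal/mol. A single-point energy on the same geometries yields a barrier in electronic energy above the complex of the two partners at ωB97M-V/def2-TZVP//B3LYP-D3(BJ)/def2-SVP in the gas phase that comes to 18.6 kcal/mol.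

With the saddle point placed, the next thing to inspect is the two gaps across which the partners are joining, at a point just beyond the top. In the calculation, at 50% of the stretch of the path in which the bonds change the electronic energy at B3LYP-D3(BJ)/def2-SVP in the gas phase is 14.5 kcal/mol above the complex of the two partners, with C9-C8 at 2.06 Å (bond order 0.47), O1-C7 at 2.00 Å (0.45). The midpoints of the two changes can be located individually: C9-C8 is half changed at 52% of the stretch of the path in which the bonds change, and O1-C7 is half changed at 57% of that stretch.

What remains is the product end of the stretch, where the quantities of interest are the two distances in the closed ring, their bond orders, and the energy relative to the starting complex. There, at 97% of the stretch of the path in which the bonds change the electronic energy at B3LYP-D3(BJ)/def2-SVP in the gas phase is 28.9 kcal/mol below the complex of the two partners, with C9-C8 at 1.55 Å (bond order 0.96), O1-C7 at 1.43 Å (1.00).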